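What is the barrier of this step in two kinds of calculation, and where does it stand among steps of its class?

The step as drawn, `C=C(C[CH:2]=[O:4])[C:7](C)([OH:1])[CH3:8]>>C=C(C[CH:2]([OH:4])[CH3:8])[C:7](C)=[O:1]`, has an aldehyde group at C2 and a tertiary alcohol group at C7. Sorted by what happens to the bonds, this step stands with steps that start from one molecule, from two public data sets, recomputed alike, in which likewise a carbon-carbon bond forms, a hydrogen-oxygen bond forms, a carbon-carbon bond breaks, a hydrogen-oxygen bond breaks, a carbon-oxygen single bond becomes a double bond and a carbon-oxygen double bond becomes a single bond. The sorting looks at the changing bonds and at which of them share an atom, at nothing beyond in the molecule; the members hold up to 10 non-hydrogen atoms.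

The reactant is a single open-chain molecule. C2 bears one hydrogen and a methylene group, and that methylene group joins it to an alkene carbon carrying a terminal methylene. The same alkene carbon is bonded to C7. C7 also bears O1, the methyl carbon C8 and a second methyl group. H1 stands on O1, and O4 is doubly bonded to C2. Two bonds break: C8-C7 and O1-H1. Two bonds form: C2-C8 and O4-H1. C7-O1 rises to a double bond, and C2-O4 drops to a single bond. At the saddle point the reacting atoms form a ring of six atoms: C2, C8, C7, O1, H1 and O4. New in the product are a secondary alcohol and a ketone: C2 now bears the methyl carbon C8 and a hydroxyl group made of O4 and the former H1, and C7 is a ketone carbon bearing O1 and one methyl group.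

Barriers from the minimum at the reactant end of the path, in electronic energy, in the gas phase, on geometries optimised at B3LYP-D3(BJ)/def2-SVP. +7.2 kcal/mol: by so much this step's barrier moves from B3LYP-D3(BJ)/def2-SVP, 62.1 kcal/mol, to ωB97M-V/def2-TZVP, 69.3 kcal/mol. For that change the class's median is +4.3 kcal/mol over 178 steps computed alike; eight of ten lie between +1.9 kcal/mol and +7.0 kcal/mol; this step lies over the upper end of that span. For a next step computed alike expect the barrier at ωB97M-V/def2-TZVP within 2.7 kcal/mol of its barrier at B3LYP-D3(BJ)/def2-SVP plus the class's median: eight of ten or more of the counted steps lay inside. This step's own barriers, 62.1 kcal/mol at B3LYP-D3(BJ)/def2-SVP and 69.3 kcal/mol at ωB97M-V/def2-TZVP, differ by 7.2 kcal/mol; adding the median gives 66.4 kcal/mol and leaves 2.9 kcal/mol: outside the allowance. This step is one of the 178 steps counted.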